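The forecaster had the drawn structures, the list of bonds that change and the question; it had no number from any calculation. The reactant is `C=[CH:9][C:1](N)(O)[C:3](C)=O`. C1 carries an amino group, a hydroxyl group, the vinyl group through C9 and the acetyl group through C3. The products are `C=[C:9]=[C:1](N)O` and `C[CH:3]=O`. Set side by side, the drawings show that C9-H9 breaks, that C1-C3 breaks and that C3-H9 forms, while C1-C9 rises to a double bond. The reacting atoms C9, H9, C3 and C1 make up a ring of four atoms at the transition state.

The forecaster reasoned that a hydrogen shift in so tight a ring would be costly. It thought that taking the hydrogen from a vinylic carbon would add to the price. The forecaster argued that the amino and hydroxyl groups on C1 could steady positive charge there as the acetyl group departs, and that this should bring the barrier below what a plain hydrocarbon would need. The forecaster judged the products to be clearly above the reactant in energy, so it expected a transition state close to the products in character, with the hydrogen substantially handed over. The forecaster pictured the hydrogen bridged between its two carbons, and it expected the old bond to C9 to be strongly stretched. The new bond to C3 should in its view be the shorter of the two, though longer than an ordinary bond of carbon to hydrogen.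

The saddle point and the energies are the RGD1 data set's: electronic energies at B3LYP-D3/TZVP in the gas phase, each side as the set optimised it, each molecule on its own. The set assigned the saddle point to this reaction with a trained classifier and reports no path followed from it at a DFT level. Bond orders (Wiberg, IAO basis) and IAO charges are ours, at B3LYP-D3(BJ)/def2-SVP on the set's geometries.

The geometry of the four-atom ring comes before the energies. For the new bond, the optimised saddle point has C3-H9 at 1.23 Å at the transition state. On that distance, the forecast of 1.30 Å for C3-H9 is 0.07 Å longer than the calculated value and counts as a hit. The bond that gives up the hydrogen appears as C9-H9 at 1.59 Å. The forecast of 1.55 Å for C9-H9 is 0.04 Å shorter than the calculated value and counts as a hit. The third side of the ring is the carbon-carbon bond to the acetyl group, and the same structure shows C1-C3 at 1.80 Å.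

Distances alone do not say what share of its change each bond has made, and the bond orders speak to that. For the two bonds to hydrogen, C3-H9 has made 68% of its change in bond order, and C9-H9 has made 75% of its change in bond order. For the bond between C1 and the acetyl carbon, C1-C3 has made 36% of its change in bond order. The bond orders there set the two breaking bonds apart: the bond order of C1-C3 at the transition state, 0.57, is larger than that of C9-H9, 0.23. The bond that becomes part of the allene is found as C1-C9 with a bond order of 1.13 at the transition state. Over the whole ring, the three forming and breaking bonds have made 59% of their change in bond order on average. As to where the saddle point sits between the two sides, the blind forecast that the transition state would be late does not hold: the saddle point is central.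

Now the energies. The split into allene and acetaldehyde has a reaction energy that comes to 39.5 kcal/mol. For the way back, the addition of the aldehyde to the allene, there is a reverse barrier of 49.8 kcal/mol above the separate products. In the forward direction the calculation gives a barrier of 89.3 kcal/mol above the reactant. Against that number, the blind forecast of 80.0 kcal/mol for the barrier lies 9.3 kcal/mol under the calculated value.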